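Two bonds have to be made in `CC(=O)[C:9]#[N+:7][N-:1]C.N#C/[CH:2]=[CH:6]\C#N>>CC(=O)[C:9]1=[N:7][N:1](C)[C@@H:6](C#N)[C@H:2]1C#N`: C9-C2 and N1-C6. Each joins an atom of one molecule to an atom of the other. All the bonds drawn on the left survive in some form on the right, and the change at the old bonds is a change of multiplicity at two sites.

The molecule `C[N-:1][N+:7]#[C:9]C(C)=O` carries a chain of three heavy atoms: C9, N7 and N1. C9 bears the acetyl group and is triple-bonded to N7. N7 carries a formal positive charge and is singly bonded to N1, which carries a formal negative charge and the methyl group. The molecule `N#C/[CH:2]=[CH:6]\C#N` offers two atoms, C2 and C6, joined by a double bond. Each of them bears one cyano group and one hydrogen, and the two cyano groups are drawn on the same side of that double bond. The two ends of the double bond carry identical substituents, and the swapped pairing leads to the same connectivity.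

The chain and the two-atom unit meet end to end: C9-C2 closes at one terminus and N1-C6 closes at the other. The product `CC(=O)[C:9]1=[N:7][N:1](C)[C@@H:6](C#N)[C@H:2]1C#N` holds a five-membered ring that runs C9, N7, N1, C6, C2 and back to C9. C9-N7 drops to a double bond, and C2-C6 drops to a single bond. N1-N7 is drawn single on both sides of the arrow, and the formal charges on N7 and N1 are absent from the product as drawn. C9 passes from two neighbours to three: the acetyl carbon, N7 and C2. C2 and C6 each pass from three neighbours to four and become stereocentres. N7 is the one reacting atom with no new neighbour. The acetyl carbonyl and both cyano groups stay as drawn. The calculation treats the change as one step with one saddle point, where the reacting atoms C9, N7, N1, C6 and C2 form a ring of five atoms.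

Each number in a solvent rests on single points at the gas-phase geometries, in electronic energy at B3LYP-D3(BJ)/def2-SVP, and is set against the gas phase; the barrier is counted from the complex of the two partners; up to 0.5 kcal/mol counts as about the same. The calculation gives the step a barrier of 7.7 kcal/mol in the gas phase. Acetonitrile lowers the barrier by 3.0 kcal/mol in the conductor-like model and lowers it by 2.3 kcal/mol in SMD. Toluene lowers the barrier by 1.6 kcal/mol in the conductor-like model and lowers it by 0.6 kcal/mol in SMD. Of the two solvents in the conductor-like model, acetonitrile gives the lower barrier, by 1.4 kcal/mol. By charge is meant the IAO charge. The labelled atoms are C9, N7 and N1 of the three-atom chain and C2 and C6 of the double bond, where C9-C2 and N1-C6 form, C9-N7 drops to a double bond and C2-C6 drops to a single bond. The labelled atoms bear 0.15 e less charge, whatever its sign, at the transition state than at the reactant end of the path. Take 100 steps computed alike whose labelled atoms bear over 0.10 e less charge, signs aside, at the transition state: acetonitrile in the conductor-like model lowers the barrier in 31 of them, leaves it about the same in 36 and raises it in 33; this step is among the 31 with the lower barrier; in SMD acetonitrile lowers this step's barrier.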